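As drawn, the reactant `N[C:3]1=[C:4]([C-:5]=[NH2+:6])[CH:8]1N` is a three-membered carbon ring made of C3, C4 and C8. C3 bears an amino group and is joined to C4 by the ring's double bond. C8 is the saturated ring carbon, with one hydrogen and a second amino group. C4 carries the only side chain, in which C5 is drawn with a negative formal charge and N6 with a positive one, the two joined by a double bond.

The product `N/[C:3]([C:4]#[C:5][NH2:6])=[CH:8]\N` is an open chain. Reading one drawing against the other, C8-C4 breaks and the ring is lost. C3-C8 rises to a double bond, while C3-C4 drops to a single bond. In the side chain the link between C4 and C5 is drawn triple in the product, N6-C5 drops to a single bond, and both formal charges are gone. At the saddle point, three of the five labelled atoms form a ring, and the changing bond to N6 lies outside it.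

Two things stay open after this reading. How high is the barrier for opening the ring? And how far does that number depend on the level at which it is evaluated? A convention for the energies is needed before either can be taken up: the level is B3LYP-D3(BJ)/def2-SVP in the gas phase and the energies are given in electronic energy, unless something else is named; a barrier is counted from the minimum at the reactant end of the path.

For the barrier, with the saddle point and the minima on both sides kept as optimised at B3LYP-D3(BJ)/def2-SVP, the barrier in electronic energy above the minimum at the reactant end of the path in the gas phase comes to 2.2 kcal/mol at B3LYP-D3(BJ)/def2-SVP, 2.0 kcal/mol at B3LYP/def2-SVP and 3.9 kcal/mol at ωB97M-V/def2-TZVP. The reaction energies belong to the same set of evaluations, and the geometry's own level yields a reaction energy of -43.5 kcal/mol in electronic energy between the minima at the two ends of the path at B3LYP-D3(BJ)/def2-SVP in the gas phase. Leaving out the dispersion term, the calculation finds a reaction energy of -43.8 kcal/mol in electronic energy between the minima at the two ends of the path at B3LYP/def2-SVP//B3LYP-D3(BJ)/def2-SVP in the gas phase. As for that term's part in the barrier, at B3LYP-D3(BJ)/def2-SVP, in electronic energy, the D3(BJ) dispersion term moves the barrier, counted from the minimum at the reactant end of the path, by 0.2 kcal/mol, which counts as about the same. The remaining level returns a reaction energy of -42.1 kcal/mol in electronic energy between the minima at the two ends of the path at ωB97M-V/def2-TZVP//B3LYP-D3(BJ)/def2-SVP in the gas phase. For the activation step, going from B3LYP-D3(BJ)/def2-SVP to ωB97M-V/def2-TZVP//B3LYP-D3(BJ)/def2-SVP, in electronic energy in the gas phase, raises the barrier, counted from the minimum at the reactant end of the path, by 1.6 kcal/mol.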